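`COc1cccc[c:6]1[O:2][C:8](SC)=[S:7]>>COc1cccc[c:6]1[S:7][C:8](SC)=[O:2]`

`CS[C:8](=[S:7])[O:2][c:6]1ccccc1C(C)=O>>CS[C:8]([S:7][c:6]1ccccc1C(C)=O)=[O:2]`

The two reactions shown share their class: either one, taken from left to right as drawn, is a 1,3 shift of an aryl group from oxygen to sulfur in O-aryl thiono compounds.

The same four labelled atoms carry the change in both reactions: the ring carbon C6, the oxygen O2, the carbon C8 and the sulfur S7. On the left-hand side of the methoxy member and of the acetyl member, C6 belongs to a benzene ring and is bonded to O2. O2 is singly bonded to C8, and C8 carries S7 through a double bond, along with a methylthio group. On the right-hand side, the ring is joined through S7 to C8, and O2 is the doubly bonded atom on C8. The new bond between ring and heteroatom is C6-S7, which forms, and C6-O2 is gone. O2-C8 rises to a double bond. C8-S7 drops to a single bond.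

The one group that is changed stands on the ring carbon next to C6: a methoxy group, attached through its oxygen, in the methoxy member, and an acetyl group, attached through its carbonyl carbon, in the acetyl member. On the left-hand side, C6 lies between that ring carbon and O2. On the right-hand side, C6 lies between that ring carbon and S7.

What is compared throughout is the reaction energy at B3LYP-D3(BJ)/def2-SVP in the gas phase; which member has the lower, that is the more negative, reaction energy is said only for differences above 1.0 kcal/mol; neither kind of energy has structures of its own: structures and harmonic frequencies are those of B3LYP-D3(BJ)/def2-SVP; for both members the reaction energy is taken between the reactant and the product, each at its lowest located minimum, right-hand side less left-hand side; a molecule's zero-point-corrected energy takes in, beside the electronic energy, the energy that its harmonic vibrations keep at absolute zero.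

In electronic energy, -14.3 kcal/mol is computed as the reaction energy of the methoxy member, -10.6 kcal/mol as that of the acetyl member; the methoxy member's reaction energy is the lower of the two, by 3.7 kcal/mol.

The methoxy member's reaction energy in the zero-point-corrected energy amounts to -14.8 kcal/mol, the acetyl member's to -11.1 kcal/mol; the two differ by 3.7 kcal/mol, with the methoxy member the lower.

Run the acetyl member's reaction forwards and the methoxy member's backwards, on paper: the energy of that exchange is the acetyl member's reaction energy less the methoxy member's.

The step from electronic energy to the zero-point-corrected energy changes the reaction energy of the methoxy member by -0.5 kcal/mol and that of the acetyl member by -0.5 kcal/mol; the difference is +3.7 kcal/mol both times: unchanged to the tenth.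

For this class the count runs over 160 pairs, which draw on 145 reactions: signs aside, the median is 0.6 kcal/mol for a reaction energy's shift and 0.1 kcal/mol for a difference's change, and 0.1 kcal/mol bounds the change in eight pairs out of ten; a lower member is named in electronic energy in 60 pairs; in the zero-point-corrected energy that member stays lower in 57, gives way in none, and the call is too close in 3; this pair is one of the pairs counted for the class.

If a pair is a new one of this class, take the difference as it stands in electronic energy and use that value in the zero-point-corrected energy: eight pairs out of ten stay within 0.1 kcal/mol; in 57 of the 60 ranked pairs the lower member stays the same; for a single reaction energy the median shift is 0.6 kcal/mol: at least twice a difference's 0.1 kcal/mol; whether the harmonic treatment is right in itself, these counts do not say.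

In this pair the difference is the same to the tenth at both settings, within the rule's 0.1 kcal/mol; in electronic energy as in the zero-point-corrected energy, the lower reaction energy belongs to the methoxy member.

How often such an estimate holds was counted on some computed cases of the class; for further cases it may hold less often.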